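Start with what the drawing of `[CH2:9]=[C:4](C)[O:3][CH2:1]/[CH:5]=[CH:7]/C1CCC1` puts on or beside the reacting atoms. C4 carries a methyl group and the methylene end C9, and it is bonded to the ether oxygen O3. On its other side O3 is bonded to the methylene carbon C1, and C1 is bonded to C5. C5 is joined by a double bond to C7, with C1 and the cyclobutyl group trans across it. C7 is the carbon that carries that ring. Which of the substituents can be set aside at once? None of the bonds to the methyl group or inside the cyclobutyl ring changes in the drawing, though both groups stand on reacting atoms.

What has to happen, then? The whole change is drawn in `C[C:4](=[CH2:9])[O:3][CH2:1]/[CH:5]=[CH:7]/C1CCC1>>C[C:4]([CH2:9][C@@H:7](C1CCC1)[CH:5]=[CH2:1])=[O:3]`. C9-C7 forms and O3-C1 breaks. C4-O3 rises to a double bond and C1-C5 rises to a double bond, while C9-C4 drops to a single bond and C5-C7 drops to a single bond. The reacting atoms C9, C4, O3, C1, C5 and C7 form a ring of six atoms at the transition state.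

If every bond is the same on both paths, what can tell them apart? The shape of that ring can: one path goes through a chair, the other through a boat. The products cannot. The chair path is drawn ending in `[CH2:1]=[CH:5][C@@H:7]([CH2:9][C:4](C)=[O:3])C1CCC1` and the boat path in `[CH2:1]=[CH:5][C@H:7]([CH2:9][C:4](C)=[O:3])C1CCC1`, two structures of opposite configuration at C7. These are mirror images, and each path gives both.

What may be said before any energy is in hand? Only an expectation. The forecaster reasoned that the partial bonds would stay staggered in the chair. It reasoned that the boat would bring C7 and C9 and their hydrogens into an eclipsed relation. The boat should also push the oxygen lone pairs toward the developing carbon-carbon bond. The methyl group on C4 was thought to leave this ordering much as it would be without it. In the forecaster's view the cyclobutyl group on C7 would be too compact to flatten the gap between chair and boat. The forecaster expected that the chair path would have the lower barrier, by the margin usual for an open-chain substrate.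

The level is ωB97M-V/def2-TZVP//B3LYP-D3(BJ)/def2-SVP in the gas phase and the energies are given in electronic energy, unless something else is named; a barrier is counted from the reactant at its lowest located minimum. First the two barriers. The blind forecast that the chair path would have the lower barrier holds: the barrier in electronic energy above the reactant at its lowest located minimum at ωB97M-V/def2-TZVP//B3LYP-D3(BJ)/def2-SVP in the gas phase on the chair path, 31.6 kcal/mol, is lower than that on the boat path, 35.0 kcal/mol. As for the size of the gap, the blind forecast of 6.0 kcal/mol for the gap by which the chair path would lie below the other, both barriers taken in electronic energy above the reactant at its lowest located minimum at ωB97M-V/def2-TZVP//B3LYP-D3(BJ)/def2-SVP in the gas phase, came out 2.6 kcal/mol too large.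

What, then, is the gap itself? The barrier in electronic energy above the reactant at its lowest located minimum at ωB97M-V/def2-TZVP//B3LYP-D3(BJ)/def2-SVP in the gas phase of the chair path lies 3.4 kcal/mol below that of the boat path. At the fork, the chair path is favoured over the boat path, of the paths computed.

Does the difference already lie in the products? The reaction energy in electronic energy between the separate, relaxed molecules of the two sides at ωB97M-V/def2-TZVP//B3LYP-D3(BJ)/def2-SVP in the gas phase on the boat path, -18.9 kcal/mol, and that on the chair path, -18.9 kcal/mol, are about the same.

That leaves the transition states themselves. By bond order is meant the Wiberg bond order in the IAO basis, by charge the IAO charge, at B3LYP-D3(BJ)/def2-SVP. Where on its path does each saddle point stand? The transition state is central in both paths. Of the bond being made and the bond being broken, which has moved further on the chair path? O3-C1 is further along than C9-C7 at the chair transition state. And on the boat path? O3-C1 is further along than C9-C7 at the boat transition state. Do the two saddle points differ in those shares, or in the charges on the atoms at the ends of the two bonds? The two paths are about the same in the share of its change in bond order that C9-C7 has made, the share of its change in bond order that O3-C1 has made, the charge on C9, the charge on O3, the charge on C1 and the charge on C7, all at the transition state.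

One question remains for a sceptic: do the barriers rest on the method chosen for the energies? The barrier in electronic energy above the reactant at its lowest located minimum at B3LYP-D3(BJ)/def2-SVP in the gas phase on the boat path, 29.3 kcal/mol, is higher than that on the chair path, 26.8 kcal/mol.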